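Look at the board with me: `O(C(/C=C(/CC)C)=O)[C@H]1C(=C)[C@@H]2[CH:4]=[C:6](/C([C@H]2[C@@H](C1)C(C)C)=C/C)[O:9][CH2:2][CH:8]=[CH2:7]>>C(=C1/[C@@H]2[C@@H]([C@@H:4]([CH2:7][CH:8]=[CH2:2])[C:6]1=[O:9])C([C@H](OC(=O)/C=C(\C)CC)C[C@H]2C(C)C)=C)/C`. What comes to mind on seeing only these structures? The forecaster thought of a concerted shift, with the parent allyl vinyl ether as its reference. As drawn, the step is a Claisen rearrangement of an allyl enol ether.

How would this case differ from the parent? The forecaster reasoned that the ethylidene group on the ring carbon next to C6 should stabilise the developing oxa-allyl character. It argued that the substituent on the oxygen-bearing carbon should help modestly. It also thought that forming a conjugated ketone should favour an earlier transition state.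

And what would push the other way? The forecaster pictured the allyl group approaching one face of a five-membered ring beside a ring-fusion centre. It thought that the ring enol geometry should constrain the array and cost energy. The forecaster concluded that these effects would roughly cancel, with a slight net lowering.

What about the lengths? The forecaster expected bond breaking to run ahead of bond making. It reasoned that C2-O9 should be stretched, with extra loosening from conjugation offset by the earlier transition state. It reasoned that C7-C4 should remain long since C4 would be hindered and the new bond should develop late.

Now you turn to the calculation. Counting starts at the starting minimum, with gas-phase electronic energy. Behind energies and coordinates stands OrbMol v2, a neural network potential.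

What is the barrier? The calculation arrives at a 30.0 kcal/mol barrier. The blind guess of 28.0 kcal/mol for the barrier lies 2.0 kcal/mol under the calculated value. Next to it stands a reaction energy of -21.9 kcal/mol from one end of the path to the other. One initial conformer stands behind the barrier.

Read the bonds off the two drawn structures. C7-C4 forms and C2-O9 breaks. C8-C2 turns into a double bond and C7-C8 turns into a single bond. O9-C6 becomes double and C6-C4 becomes single.

How far has each of these bonds changed at the transition state? GFN2-xTB supplied the bond orders, of Wiberg's kind. The allyl part shows a C8-C2 bond order of 1.37 at the transition state and a C7-C8 bond order of 1.54. Around C6 you find an O9-C6 bond order of 1.37 and a C6-C4 bond order of 1.40. For the forming and the breaking bond you read a C7-C4 bond order of 0.35 and a C2-O9 bond order of 0.46.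

Now the lengths, and you begin with the carbon-oxygen bond. The calculation yields C2-O9 of length 1.42 Å at the reactant end and C2-O9 at 1.88 Å in the transition state. The guess of 1.95 Å for C2-O9 is 0.07 Å longer than the calculated value.

What of the new carbon-carbon bond? The optimised structures have a C7-C4 separation of 1.53 Å at the product end and C7-C4 at 2.20 Å in the transition state. The guess of 2.35 Å for C7-C4 is 0.15 Å longer than the calculated value. The potential was built to copy ωB97M-V in def2-TZVPD. One shift fitted to DFT on steps of this kind lowered the energy of the saddle point by three tenths of a kcal/mol.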